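Start with what hangs on the reacting atoms in `CCC(=O)/[CH:7]=[S+:5]/[O-:3].COC(=O)C[C:8]#[CH:1]>>CCC(=O)[C@@H:7]1[S:5][O:3][C:8](CC(=O)OC)=[CH:1]1`. C7 carries one hydrogen and a ketone carbonyl with an ethyl group behind it, and it is double-bonded to S5, which bears the formal plus charge. O3 sits on S5 and bears the formal minus charge. The alkyne is terminal: C1 carries only a hydrogen, while C8 carries a methylene that leads on to the methyl ester. So the ketone carbonyl stands right on a reacting carbon, and the ester group stands one carbon away from one. The step drawn here, read from left to right, is a 1,3-dipolar cycloaddition of a sulfine (a thiocarbonyl oxide) to an alkyne. This sulfine has two forms, and this step starts from the one with the larger group on carbon across from the oxygen; its barrier and reaction energy count from that form alone. As drawn, two new bonds form, C7-C1 and O3-C8, and a ring of five atoms closes through C7, S5, O3, C8 and C1. C7-S5 drops to a single bond, and C1-C8 is drawn triple on the left and double on the right.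

Anyone planning this reaction has two open questions. How high is the barrier? And how much does that number depend on the level of theory chosen? The saddle point and the minima on both sides were optimised at B3LYP-D3(BJ)/def2-SVP, and every other level here is a single point on those structures. Unless the sentence names something else, read every energy as electronic energy at B3LYP-D3(BJ)/def2-SVP in the gas phase and every barrier as measured from the separated molecules. The calculation gives the step an 8.9 kcal/mol barrier in electronic energy above the separated molecules at B3LYP-D3(BJ)/def2-SVP in the gas phase. For the whole step it finds a reaction energy that comes to -68.1 kcal/mol in electronic energy between the separate, relaxed molecules of the two sides at B3LYP-D3(BJ)/def2-SVP in the gas phase.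

Now the single points, one functional after another. The first of them keeps the basis set of the optimisation. On those structures it gives an 8.7 kcal/mol barrier in electronic energy above the separated molecules at PBE0-D3(BJ)/def2-SVP//B3LYP-D3(BJ)/def2-SVP in the gas phase. Alongside it comes a reaction energy that comes to -75.5 kcal/mol in electronic energy between the separate, relaxed molecules of the two sides at PBE0-D3(BJ)/def2-SVP//B3LYP-D3(BJ)/def2-SVP in the gas phase. Going from B3LYP-D3(BJ)/def2-SVP to PBE0-D3(BJ)/def2-SVP//B3LYP-D3(BJ)/def2-SVP, in electronic energy in the gas phase, moves the barrier, counted from the separated molecules, by 0.2 kcal/mol: the two values count as about the same.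

The following pair shares one functional on two basis sets. Its first member gives a 13.1 kcal/mol barrier in electronic energy above the separated molecules at M06-2X/6-31G(d)//B3LYP-D3(BJ)/def2-SVP in the gas phase. With it goes a reaction energy that comes to -70.9 kcal/mol in electronic energy between the separate, relaxed molecules of the two sides at M06-2X/6-31G(d)//B3LYP-D3(BJ)/def2-SVP in the gas phase. Going from B3LYP-D3(BJ)/def2-SVP to M06-2X/6-31G(d)//B3LYP-D3(BJ)/def2-SVP, in electronic energy in the gas phase, raises the barrier, counted from the separated molecules, by 4.2 kcal/mol. The second member returns a 13.7 kcal/mol barrier in electronic energy above the separated molecules at M06-2X/6-311+G(d,p)//B3LYP-D3(BJ)/def2-SVP in the gas phase. Beside it stands a reaction energy that comes to -66.3 kcal/mol in electronic energy between the separate, relaxed molecules of the two sides at M06-2X/6-311+G(d,p)//B3LYP-D3(BJ)/def2-SVP in the gas phase. Going from B3LYP-D3(BJ)/def2-SVP to M06-2X/6-311+G(d,p)//B3LYP-D3(BJ)/def2-SVP, in electronic energy in the gas phase, raises the barrier, counted from the separated molecules, by 4.8 kcal/mol.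

Two levels remain, and both names begin with omega. The one on the basis set of the optimisation yields a 14.9 kcal/mol barrier in electronic energy above the separated molecules at ωB97X-D/def2-SVP//B3LYP-D3(BJ)/def2-SVP in the gas phase. Its figure for the whole step is a reaction energy that comes to -72.4 kcal/mol in electronic energy between the separate, relaxed molecules of the two sides at ωB97X-D/def2-SVP//B3LYP-D3(BJ)/def2-SVP in the gas phase. Going from B3LYP-D3(BJ)/def2-SVP to ωB97X-D/def2-SVP//B3LYP-D3(BJ)/def2-SVP, in electronic energy in the gas phase, raises the barrier, counted from the separated molecules, by 6.0 kcal/mol. The remaining single point yields a 19.1 kcal/mol barrier in electronic energy above the separated molecules at ωB97M-V/def2-TZVP//B3LYP-D3(BJ)/def2-SVP in the gas phase. For the whole step it has a reaction energy that comes to -56.7 kcal/mol in electronic energy between the separate, relaxed molecules of the two sides at ωB97M-V/def2-TZVP//B3LYP-D3(BJ)/def2-SVP in the gas phase. Going from B3LYP-D3(BJ)/def2-SVP to ωB97M-V/def2-TZVP//B3LYP-D3(BJ)/def2-SVP, in electronic energy in the gas phase, raises the barrier, counted from the separated molecules, by 10.2 kcal/mol.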